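On the left of `O=[N+]([O-])c1ccc(-c2cc[c:4]([N+:2]#[C-:5])cc2)cc1>>O=[N+]([O-])c1ccc(-c2cc[c:4]([C:5]#[N:2])cc2)cc1`, an isocyano group sits on the ring carbon C4, bound through its nitrogen N2, with the carbon C5 at the open end. The step drawn here, read from left to right, is a rearrangement of an isocyanide to a nitrile. The reactant `[C-:5]#[N+:2][c:4]1ccc(-c2ccc([N+](=O)[O-])cc2)cc1` is a biphenyl, two six-membered carbon rings joined by one carbon-carbon single bond. Across the ring from C4, in the para position, stands the carbon of that linking bond, and the second ring bears a nitro group para to the same link. The product `[N:2]#[C:5][c:4]1ccc(-c2ccc([N+](=O)[O-])cc2)cc1` is a biphenyl with a cyano group on C4, a nitrile, and the nitro group on the second ring. One bond breaks and one forms, both at C4: C4-N2 is lost and C4-C5 is the new bond. C5, the terminal atom of the group in the reactant, is the atom attached to the ring in the product, and N2, attached to the ring in the reactant, is the terminal atom in the product. The isocyano group is drawn with a formal positive charge on N2 and a formal negative charge on C5, and the cyano group is drawn with no formal charge on either atom. Reactant and product are isomers and neutral overall, with one molecule on each side. Both reaction energies are differences between the reactant and the product, each at its lowest located minimum, product side less reactant side; the class is one in which one molecule becomes another; a single level serves throughout, B3LYP-D3(BJ)/def2-SVP in the gas phase, for geometries and harmonic frequencies too; 298.15 K, every species an ideal gas at 1 atm. In electronic energy the reaction energy is -19.1 kcal/mol, in free energy -18.7 kcal/mol: this step's correction comes to +0.4 kcal/mol. The entropy term alone comes to +0.1 kcal/mol: as many molecules leave as entered, and what changes is mostly vibration; beside the entropy term stands +0.3 kcal/mol of zero-point energy and thermal enthalpy. Across all classes, over 14,077 computed steps in which one molecule becomes another (none larger than 26 non-hydrogen atoms), 0.0 kcal/mol is the median correction, and from -1.7 kcal/mol to +2.8 kcal/mol lie four in five; without a class to go by, the estimate is the electronic reaction energy itself, give or take 2.8 kcal/mol. Among 192 counted steps of this class the median correction is +0.4 kcal/mol; +0.1 kcal/mol to +0.5 kcal/mol holds four in five; this step lies inside that range. With the class known, add 0.4 kcal/mol to a further step's electronic reaction energy to get the one in free energy, with a margin of 0.3 kcal/mol, that range's farthest reach from its median; it is the correction's spread that the margin measures: how accurate the reaction energy is at this level is another matter. Here the rule by the count of molecules leaves -19.1 kcal/mol as it stands, and the calculation gives -18.7 kcal/mol: a gap of 0.4 kcal/mol, inside that rule's margin of 2.8 kcal/mol. The class's rule on this step: -19.1 kcal/mol plus 0.4 kcal/mol gives -18.7 kcal/mol, which is the computed value to the tenth; here the class's rule comes nearer.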